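Student: How close can somebody come to this reaction from the structures alone: `O=c1o[cH:9][cH:6][cH:8][cH:2]1.C[C:5](CO)=[CH2:7]>>C[C@:5]1(CO)[C@H:9]2OC(=O)[C@H:2]([CH:8]=[CH:6]2)[CH2:7]1`?

Tutor: Begin with what the forecaster had in front of it. The forecaster could see the structures and the bonds that change; it could see no number from the calculation. The step drawn here, read from left to right, is a Diels-Alder reaction of a 2-pyrone with an alkene. Partner A is `O=c1[cH:2][cH:8][cH:6][cH:9]o1`, which bears C2, C6, C8 and C9, and partner B is `[CH2:7]=[C:5](C)CO`, which bears C5 and C7.

Let us read the drawing together. Partner A is a ring of six atoms: the ring oxygen, the carbonyl carbon and four carbons that each bear one hydrogen. Walking round from the carbonyl carbon, you meet C2, C8, C6 and C9, and C9 is bonded to the ring oxygen. In partner B, C7 is the methylene end of the alkene, and C5 carries the methyl group and the hydroxymethyl group. Two bonds form, C2-C7 and C9-C5. In the drawn product, C8-C6 has become a double bond, the bonds C7-C5, C2-C8 and C6-C9 have become single, and the carbonyl group and ring oxygen now form a bridge across the new ring.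

Now the reasoning, which came in three parts. The forecaster reasoned that the ring would have to sacrifice its delocalisation with the carbonyl group and the ring oxygen. It thought the alkene lacked an activating acceptor. The forecaster concluded that the orbital complementarity of the pair would be weak. It expected a barrier clearly higher than for an activated pair.

The lengths were the second part. The forecaster expected C2-C7 to be the shorter bond at the saddle point, since C7 was an open methylene end. It expected C9-C5 to stay longer, since C5 was shielded by its two groups and was, it thought, the more electron-rich end of the alkene; that last premise is probably mistaken, as in such an alkene that end is normally the methylene carbon, C7.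

The look of the saddle point was the third part. The forecaster judged that the height of the barrier and the lost ring delocalisation would place the transition state centrally on the path.

With that laid out, we can go through the calculation one quantity at a time. Unless something else is named, an energy here is an electronic energy at ωB97M-V/def2-TZVP on geometries from B3LYP-D3(BJ)/def2-SVP in the gas phase and a barrier is counted from the complex of the two partners. Take the frontier orbitals to begin with: the calculation places the HOMO of partner A at -6.7 eV at B3LYP-D3(BJ)/def2-SVP and the LUMO of partner A at -1.9 eV at B3LYP-D3(BJ)/def2-SVP. Beside them stand the HOMO of partner B at -6.9 eV at B3LYP-D3(BJ)/def2-SVP and the LUMO of partner B at 0.3 eV at B3LYP-D3(BJ)/def2-SVP. The gap from the HOMO of partner A to the LUMO of partner B at B3LYP-D3(BJ)/def2-SVP, 7.1 eV, is larger than the gap from the HOMO of partner B to the LUMO of partner A at B3LYP-D3(BJ)/def2-SVP, 5.0 eV.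

Next comes the cost of reaching the saddle point. Bending both molecules into shape has its price, and the attraction between them pays part of it: the 22.8 kcal/mol of electronic energy to distort partner A, the 13.8 kcal/mol of electronic energy to distort partner B and the electronic interaction energy of -21.7 kcal/mol between them add up to the barrier of 14.9 kcal/mol in electronic energy above the separated molecules at B3LYP-D3(BJ)/def2-SVP in the gas phase. For the height of the saddle point, the calculation arrives at a 29.4 kcal/mol barrier in electronic energy above the complex of the two partners at ωB97M-V/def2-TZVP//B3LYP-D3(BJ)/def2-SVP in the gas phase. The blind forecast of 27.0 kcal/mol for the barrier in electronic energy above the complex of the two partners at ωB97M-V/def2-TZVP//B3LYP-D3(BJ)/def2-SVP in the gas phase proved 2.4 kcal/mol too low.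

Two facts about the whole path belong here. In the calculation, the path runs in one stage. The energy balance of the step is a -22.5 kcal/mol reaction energy in electronic energy between the minima at the two ends of the path at ωB97M-V/def2-TZVP//B3LYP-D3(BJ)/def2-SVP in the gas phase.

Let us turn to the geometry of the saddle point. The optimised structure has C2-C7 at 2.25 Å at the transition state. The forecast of 2.15 Å for C2-C7 proved 0.10 Å too short, which counts as a hit. On the side of the ring oxygen, the structure shows C9-C5 at 2.18 Å. The forecast of 2.50 Å for C9-C5 proved 0.32 Å too long. The guess that C2-C7 would be the shorter of the two bonds did not hold. In the product, the two new bonds have C2-C7 at 1.56 Å at the product end of the path and C9-C5 at 1.56 Å.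

What remains is the question of where on the path the saddle point stands. Bond orders are Wiberg bond orders in the IAO basis and charges are IAO charges, at B3LYP-D3(BJ)/def2-SVP. The new bonds carry a bond order of 0.37 for C2-C7 at the transition state and a bond order of 0.38 for C9-C5. Inside the ring, the calculation has a bond order of 1.48 for C8-C6, a bond order of 1.36 for C2-C8 and a bond order of 1.35 for C6-C9. The alkene bond shows a bond order of 1.45 for C7-C5. Charge moves between the molecules as well: partner A has taken up 0.07 e of charge at the transition state, and partner B has given up 0.07 e of charge at the transition state. Now the progress of the new bonds: C2-C7 stands at 38% of its change in bond order at the transition state, and C9-C5 stands at 40% of its change in bond order. On average the two forming bonds stand at 39% of their change in bond order. The blind forecast that the transition state would be central does not hold: the saddle point is early.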